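The bonds that have to be broken in `CS[C:1]1=[C:4](C)[C@:11]2(C)[N:2]=[N:5][C@H:3]1[N:7]=[N:10]2>>CS[c:1]1[cH:3][n:5][n:2][c:11](C)[c:4]1C.[N:7]#[N:10]` are C11-N10 and N7-C3. As drawn, from left to right, this step is a retro-Diels-Alder loss of dinitrogen from the bicyclic adduct of an azine and an alkyne. The product side holds no bond between atoms that stand unbonded in the reactant; every other change is a change of bond order. The reactant is a bicyclic compound with C11 and C3 as bridgeheads, linked through N2 and N5, through N10 and N7, and through C4 and C1. C11 carries a methyl group and C3 a hydrogen atom; the neighbouring bridge atoms C4 and C1 carry a methyl group and a methylthio group. The bridge of N10 and N7 leaves as dinitrogen, the second product, in which N10-N7, a double bond in the reactant, is a triple bond. The atoms C1, C3, N5, N2, C11 and C4 make up the ring of the other product, a pyridazine, whose two nitrogen atoms, N2 and N5, are neighbours. In that ring C11-N2, C11-C4, C3-N5 and C3-C1 gain double-bond character, while N5-N2, drawn double in the reactant, is a ring bond of the pyridazine. One set of geometries, optimised at B3LYP-D3(BJ)/def2-SVP, serves both levels; a reaction energy is the difference between the separate, relaxed molecules of the two sides; electronic energies in the gas phase are used throughout. From B3LYP/def2-SVP to B3LYP-D3(BJ)/def2-SVP this step's reaction energy goes from -64.6 kcal/mol to -59.4 kcal/mol; that is a shift of +5.2 kcal/mol. Among the 44 steps counted for this class, the shift has its median at +5.1 kcal/mol; +5.0 kcal/mol to +5.3 kcal/mol holds eight of ten; this step, one of those counted, lies inside that span. On a further step of the class, the estimate of the reaction energy at B3LYP-D3(BJ)/def2-SVP is the value at B3LYP/def2-SVP plus 5.1 kcal/mol; 0.2 kcal/mol is the margin, as far as that span reaches from the median; it is the shift's spread that the margin measures: how near either level comes to the true value is another matter. On this step: -64.6 kcal/mol plus 5.1 kcal/mol gives -59.5 kcal/mol; the calculation at B3LYP-D3(BJ)/def2-SVP has -59.4 kcal/mol, 0.1 kcal/mol away, inside the margin.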